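`COc1ccc([S@:4](=[O:2])[S:5][CH3:3])cc1>>COc1ccc([S:4][OH:2])cc1.[S:5]=[CH2:3]`

`Brc1ccc([S@:4]([S:5][CH3:3])=[O:2])cc1>>[CH2:3]=[S:5].Brc1ccc([S:4][OH:2])cc1`

The pair shown is made of two reactions of a single class: from left to right as drawn, a syn elimination of a thiosulfinate over five centres, giving a thiocarbonyl compound and a sulfenic acid each time.

The single change between the two structures is one ring substituent: the 4-methoxyphenyl member bears a methoxy group where the 4-bromophenyl member bears a bromine atom. On the left-hand side of each reaction stands one molecule, a thiosulfinate. Its chain runs from the aryl ring to S4, which carries O2 by a double bond, and on to S5, which carries a methyl group made up of C3 and its hydrogens, H3 among them. On the right-hand side stand two molecules. One is the sulfenic acid, in which the aryl ring is bound to S4, S4 to O2 by a single bond, and O2 to H3. The other is the thiocarbonyl compound, with S5 and a methylene end at C3. For both members the right-hand side has a new H3-O2 bond, and C3-S5 rises to a double bond. The bonds H3-C3 and S5-S4 are gone. The changed group sits on the ring carbon opposite the one bound to S4, on the left-hand side and in the sulfenic acid alike. It stands further off: on no atom whose bonds change and next to none, with the ring between it and S4.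

A difference of 1.0 kcal/mol or less is too close to call; above that, the lower reaction energy is the more negative or less positive one; right-hand side less left-hand side, taken between the separate, relaxed molecules of the two sides: that is either member's reaction energy; only the level changes; the reaction energies stay electronic and in the gas phase; the structures of reactants and products were optimised once, at B3LYP-D3(BJ)/def2-SVP, and both levels use them.

The 4-methoxyphenyl member's reaction energy at B3LYP/def2-SVP amounts to 15.5 kcal/mol, the 4-bromophenyl member's to 13.8 kcal/mol, so that the 4-bromophenyl member lies 1.7 kcal/mol lower.

At B3LYP-D3(BJ)/def2-SVP the reaction energy of the 4-methoxyphenyl member is 22.5 kcal/mol and that of the 4-bromophenyl member 20.7 kcal/mol; the 4-bromophenyl member's reaction energy is the lower of the two, by 1.8 kcal/mol.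

On paper, the 4-bromophenyl member's reaction forwards and the 4-methoxyphenyl member's backwards add up to an exchange, whose energy is the 4-bromophenyl member's reaction energy less the 4-methoxyphenyl member's.

The 4-methoxyphenyl member's reaction energy shifts by +7.0 kcal/mol between B3LYP/def2-SVP and B3LYP-D3(BJ)/def2-SVP; the 4-bromophenyl member's shifts by +6.9 kcal/mol; that takes the difference from -1.7 kcal/mol to -1.8 kcal/mol: a change of 0.1 kcal/mol.

Within the class (64 counted pairs from 51 reactions), a pair's difference changes by a median of 0.6 kcal/mol, against 6.9 kcal/mol for a reaction energy alone, both as sizes; in eight pairs out of ten the change is 1.0 kcal/mol or less; ranking is possible at B3LYP/def2-SVP for 53 pairs: at B3LYP-D3(BJ)/def2-SVP the ranking comes out the same in 49, opposite in none, too close to call in 4; this pair is part of that count.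

If a further pair from the class is to be judged, the difference at B3LYP-D3(BJ)/def2-SVP can be put equal to the one at B3LYP/def2-SVP, a rule that is off by 1.0 kcal/mol or less eight times out of ten; in 49 of the 53 ranked pairs the lower member stays the same; single reaction energies are shifted at least twice as much, 6.9 kcal/mol against 0.6 kcal/mol in the median; the 1.0 kcal/mol reflects how the differences scatter, not how accurate either level is.

Held against that rule, this pair's difference changes by 0.1 kcal/mol, within the rule's 1.0 kcal/mol; the ranking is the same both times: the 4-bromophenyl member lies lower at B3LYP/def2-SVP and at B3LYP-D3(BJ)/def2-SVP.

How often such an estimate holds was counted on some computed cases of the class; for further cases it may hold less often.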